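Seeing the amide `[H]/N=[CH:8]\[C:3](=N/[H])[C:1](=[O:5])[NH:9]C` set against its two fragments, the forecaster pictured a one-step fragmentation through a four-membered arrangement of N9, C1, C3 and C8. As drawn, the labelled reaction is `[H]/N=[CH:8]\[C:3](=N/[H])[C:1](=[O:5])[NH:9]C>>[H]/N=[CH:8]\[NH:9]C.N=[C:3]=[C:1]=[O:5]`. N9-C8 forms, C3-C8 breaks and N9-C1 breaks. The formimidoyl carbon C8 thus passes from C3 to the methylated nitrogen N9, and the atoms C3, C1 and O5 leave in `N=C=C=O`, while `[H]/N=C\NC` remains.

The forecaster reasoned that the small ring would allow only poor overlap between the lone pair on N9 and the imine carbon C8. It reasoned further that the amide nitrogen would be a weak nucleophile, since its lone pair was thought to be shared with the carbonyl group. The forecaster judged that the cumulated fragment would offer no help, and that the two bonds given up would cost more than the one new bond returns. From such a costly step the forecaster inferred a saddle point that should look like the products. The new bond N9-C8 was expected to be close to its final length there, and C3-C8 was expected to be strongly stretched. For the barrier the forecaster assumed a value of the kind it thought usual for four-centre fragmentations of closed-shell molecules.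

The geometry of the saddle point comes before any energy. In the optimised structure the new bond appears as N9-C8 measuring 1.58 Å at the transition state, against N9-C8 measuring 1.38 Å at the product end of the path. On this distance, the blind forecast of 1.75 Å for N9-C8 at the transition state was 0.17 Å too long. The carbon-carbon bond starts as C3-C8 measuring 1.50 Å at the reactant end of the path, and the calculation finds C3-C8 measuring 1.95 Å at the transition state. The forecast of 2.12 Å for C3-C8 was 0.17 Å too long. The third bond, the amide link, goes from N9-C1 measuring 1.36 Å at the reactant end of the path to N9-C1 measuring 1.57 Å at the transition state. The structure is characterised by a single imaginary frequency of 421i cm-1. Within that motion, of the stretching of the three forming and breaking bonds in the imaginary mode, C3-C8 makes up 75%, and of the stretching of the three forming and breaking bonds in the imaginary mode, N9-C8 makes up 20%.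

The height of the saddle point is the next question, and it needs a convention: what follows is electronic energy at M06-2X/def2-TZVP on geometries from B3LYP-D3(BJ)/def2-SVP in the gas phase wherever nothing else is named, with each barrier counted from the minimum at the reactant end of the path. The fragmentation has a barrier in electronic energy above the minimum at the reactant end of the path at M06-2X/def2-TZVP//B3LYP-D3(BJ)/def2-SVP in the gas phase that comes to 84.0 kcal/mol. Regarding this height, the blind forecast of 58.0 kcal/mol for the barrier in electronic energy above the minimum at the reactant end of the path at M06-2X/def2-TZVP//B3LYP-D3(BJ)/def2-SVP in the gas phase was 26.0 kcal/mol too low. The two ends of the path are separated by a reaction energy in electronic energy between the minima at the two ends of the path at M06-2X/def2-TZVP//B3LYP-D3(BJ)/def2-SVP in the gas phase that comes to 58.0 kcal/mol.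

What remains is how far each bond has come at the saddle point, which calls for an electronic measure beside the distances; the charges are IAO charges and the bond orders are of Wiberg's kind, in the IAO basis, at B3LYP-D3(BJ)/def2-SVP. The analysis gives N9-C8 with a bond order of 0.76 at the transition state, and the bond order of C3-C8 at the transition state, 0.45, is smaller than that of N9-C1, 0.76. In the departing fragment the same analysis has C1-C3 with a bond order of 1.14 at the transition state and C1-O5 with a bond order of 1.79. The nitrogen that changes partners carries -0.30 e on N9 at the reactant end of the path and -0.16 e on N9 at the transition state. Expressed as progress, N9-C8 has covered 65% of the way to its product bond order, and C3-C8 has covered 55% of the way to its product bond order. For the amide link, N9-C1 has covered 41% of the way to its product bond order. Between the two bonds at nitrogen, N9-C8 is further along than N9-C1 at the transition state. Over the whole set, on average the three forming and breaking bonds stand at 54% of their change in bond order at the transition state. As to where on the path the saddle point lies, the blind forecast that the transition state would be late does not hold: the transition state is central.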